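How high is the barrier to turning this amide? We put the structure on the board: `[C:4](=[O:3])([N:6]([CH3:7])[CH2:2][c:1]1cccc[c:5]1-c1ccc(CN2C[C@H](N[C@@H](C)C2)C)cc1)COc1ccccc1` The carbonyl carbon C4 carries oxygen O3 and a phenoxymethyl arm, and it is bonded to nitrogen N6. That nitrogen holds the methyl C7 and the methylene C2, and C2 leads to C1 of a benzene ring. Beside C1, ring atom C5 carries a second benzene ring, and opposite that link this ring bears a methylene tied to a dimethylpiperazine nitrogen. The step is a rotation around the carbon-nitrogen bond of a tertiary amide. We mark C4-N6 as the moving part, with O3 on one end and the pair C2 and C7 on the other. OrbMol v2 (a neural network potential) gave both energies and geometries.

The forecaster, given the drawing, the type of step and a note on the start and no number, treated C4-N6 as an amide bond with partial double-bond character, the lone pair on N6 spreading into the carbonyl of O3. Turning the bond broke that overlap, the forecaster reasoned, and most of the barrier was therefore lost resonance. The phenoxymethyl arm looked mildly electron-withdrawing, which made the carbonyl more demanding of the lone pair and ought to raise the barrier a little. Against that, the substituted benzyl group crowded the amide more than a second methyl would, and relief at the twisted saddle ought to lower it a little, leaving the two effects to cancel almost entirely. The forecaster noted that the benzylic C2 began beside the small oxygen while the methyl C7 faced the phenoxymethyl arm, and that the end form pushed the bulkier group against that arm, which seemed slightly worse. Contact between the aromatic rings seemed able to offset part of this, leaving the end only slightly above the start. At the saddle, the forecaster pictured the nitrogen pyramidalising and the bond stretching to almost a single-bond length.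

We now set the calculation beside that forecast. OrbMol v2 imitates ωB97M-V in def2-TZVPD. Energies go on the board first, before any geometry. The zero is the starting minimum, with gas-phase electronic energy. The board now carries a climb of 19.4 kcal/mol to the saddle point. One starting conformer stands behind the barrier. The guess of 18.0 kcal/mol for the barrier turned out 1.4 kcal/mol too low. Then we compare the two ends of the path. The end lies 2.7 kcal/mol above the start. We also write down 16.7 kcal/mol for the reverse step. For end minus start the forecast came to 0.5 kcal/mol, 2.2 kcal/mol too low.

Next comes the geometry, starting at the axis itself. In the form it leaves C4-N6 is 1.36 Å, at the transition state 1.44 Å, in the form it reaches 1.36 Å. The forecast of 1.44 Å for the axis at the saddle point met the computed value. The sum of the three bond angles at N6 reads about 340° in the transition state, against 360° in the form it leaves and 358° in the form it reaches. C4-O3 reads 1.20 Å in the transition structure, against 1.22 Å in the form it leaves and 1.21 Å in the form it reaches. Now we read across the axis from O3 toward each group on N6. In the form it leaves the torsion angle O3-C4-N6-C2 is about -10°, at the transition state 63°, in the form it reaches about 170°. In the form it leaves the torsion O3-C4-N6-C7 is about 170°, at the saddle point -69°, in the form it reaches about 5°. At the transition state both groups on N6 lean toward O3, one on each face of the carbonyl plane. C2 and C7 trade places: C2 is on the side of O3 in the form it leaves, C7 in the form it reaches. Finally we follow the benzylic arm, the chain that links N6 through C2 to the benzene ring. A turn about C1-C2 comes with the motion. In the form it leaves the torsion angle C5-C1-C2-N6 is about -65°, at the saddle point -89°, in the form it reaches about -165°. A turn about C2-N6 comes with the motion. The torsion C1-C2-N6-C7 is about 115° in the form it leaves, 59° in the transition structure and about 80° in the form it reaches. We close the board by marking the path we followed. Just one of the two paths over the top was calculated.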